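Bonds to make and break in `C[S@H+:2][Si-:8](c1ccco1)c1ccco1>>C[S:2][SiH:8](c1ccco1)c1ccco1`: Si8-H2 forms and S2-H2 breaks, both in the same step, and H2 is the only atom that changes partner. Reading the left side: S2 carries a methyl group, H2 and Si8, and has a formal plus charge. Si8 carries S2 and two furan rings, each joined through a ring carbon, and has a formal minus charge. Reading the right side: S2 keeps the methyl group and Si8, Si8 keeps both rings and now holds the former H2 as well, and neither atom has a formal charge. S2 and Si8 are joined by a single line on both sides of the arrow.

As drawn, from left to right, this step is a shift of a hydrogen from sulfur to silicon in the Lewis adduct of a silylene with a single thiol molecule, the second half of the insertion into the S-H bond, computed in the gas phase.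

Notes for later: the saddle point and the minima on both sides were optimised at B3LYP-D3(BJ)/def2-SVP, and each other level here is a single point on those geometries. What is open: how high is the saddle point at each level? How far apart do the levels put it? What does the reaction energy come to at each?

Here the level is B3LYP-D3(BJ)/def2-SVP in the gas phase, energies are told in electronic energy and a barrier is measured from the reactant at its lowest located minimum, save where something else is named.

Barriers, then. For H2 passing from S2 to Si8, the calculation has a barrier of 18.4 kcal/mol above the reactant at its lowest located minimum, in electronic energy at B3LYP-D3(BJ)/def2-SVP in the gas phase. The first single point, same functional name with a different basis set, brings a barrier of 17.2 kcal/mol above the reactant at its lowest located minimum, in electronic energy at B3LYP/6-31G(d)//B3LYP-D3(BJ)/def2-SVP in the gas phase. Changing both functional and basis set, the second single point brings a barrier of 16.4 kcal/mol above the reactant at its lowest located minimum, in electronic energy at PBE0-D3(BJ)/def2-TZVP//B3LYP-D3(BJ)/def2-SVP in the gas phase. The third single point, with yet another functional, brings a barrier of 21.6 kcal/mol above the reactant at its lowest located minimum, in electronic energy at ωB97M-V/def2-TZVP//B3LYP-D3(BJ)/def2-SVP in the gas phase.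

Now the other end of the step: where does `CS[SiH](c1ccco1)c1ccco1` lie against `C[SH+][Si-](c1ccco1)c1ccco1`? The level of the geometries yields a reaction energy that comes to -41.2 kcal/mol between the reactant and the product, each at its lowest located minimum, in electronic energy at B3LYP-D3(BJ)/def2-SVP in the gas phase. Taking the levels in the same order, the first single point supplies a reaction energy that comes to -45.4 kcal/mol between the reactant and the product, each at its lowest located minimum, in electronic energy at B3LYP/6-31G(d)//B3LYP-D3(BJ)/def2-SVP in the gas phase. The second supplies a reaction energy that comes to -45.0 kcal/mol between the reactant and the product, each at its lowest located minimum, in electronic energy at PBE0-D3(BJ)/def2-TZVP//B3LYP-D3(BJ)/def2-SVP in the gas phase. The third supplies a reaction energy that comes to -44.4 kcal/mol between the reactant and the product, each at its lowest located minimum, in electronic energy at ωB97M-V/def2-TZVP//B3LYP-D3(BJ)/def2-SVP in the gas phase.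

Last item for these notes: each barrier set against the level of the geometries, in the order used above. From B3LYP-D3(BJ)/def2-SVP to B3LYP/6-31G(d)//B3LYP-D3(BJ)/def2-SVP the barrier, counted from the reactant at its lowest located minimum, falls by 1.2 kcal/mol; both barriers are in electronic energy in the gas phase. For the second single point, from B3LYP-D3(BJ)/def2-SVP to PBE0-D3(BJ)/def2-TZVP//B3LYP-D3(BJ)/def2-SVP the barrier, counted from the reactant at its lowest located minimum, falls by 2.0 kcal/mol; both barriers are in electronic energy in the gas phase. For the third, from B3LYP-D3(BJ)/def2-SVP to ωB97M-V/def2-TZVP//B3LYP-D3(BJ)/def2-SVP the barrier, counted from the reactant at its lowest located minimum, rises by 3.2 kcal/mol; both barriers are in electronic energy in the gas phase.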